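In the reaction `O=[C:6]=[CH:8]Br.O=[C:5]=[CH:3]Br>>O=[C:6]1[C@@H:8](Br)[C:5](=O)[C@@H:3]1Br`, the two molecules on the left are the same ketene, and the labels alone tell them apart. Bromine and one hydrogen sit on C8 in one molecule and on C3 in the other. Their neighbours, C6 and C5, bear neither bromine nor hydrogen. Each of these two carbons carries a doubly bonded oxygen and a second double bond, to C8 for C6 and to C3 for C5. Each molecule therefore offers a carbon-carbon double bond and a carbon-oxygen double bond that share one atom. On the right, the product holds a four-membered ring of carbon atoms. Going round it, C6 is joined to C8, C8 to C5, C5 to C3 and C3 to C6. The ring thus alternates between carbons bearing oxygen and carbons bearing bromine. Reading the labels across the arrow gives the bonds that must change. C8 of the one molecule joins C5 of the other, so C8-C5 forms; C3 joins C6, so C6-C3 forms. Each new bond links a carbon bearing bromine to a carbon bearing oxygen. The two bromine-bearing carbons stay unbonded to each other, and so do the two oxygen-bearing carbons. The carbon-oxygen double bonds stay double as drawn, and no atom leaves. C8 and C3 each end with four single bonds, to hydrogen, bromine and two ring carbons, and both are drawn as stereocentres.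

Each number in a solvent rests on single points at the gas-phase geometries, in electronic energy at B3LYP-D3(BJ)/def2-SVP, and is set against the gas phase; the barrier is counted from the complex of the two partners; up to 0.5 kcal/mol counts as about the same. For this dimerisation the calculation finds a barrier of 16.3 kcal/mol in the gas phase. Acetonitrile lowers the barrier by 6.9 kcal/mol in the conductor-like model and lowers it by 7.1 kcal/mol in SMD. Toluene lowers the barrier by 3.5 kcal/mol in the conductor-like model and lowers it by 3.3 kcal/mol in SMD. In the conductor-like model the barrier comes out 3.4 kcal/mol lower in acetonitrile than in toluene. Charges are IAO charges. The labelled atoms are C6 and C5, the carbons bearing oxygen, and C8 and C3, the carbons bearing bromine; at them C8-C5 forms, C6-C3 forms, C8-C6 drops to a single bond and C3-C5 drops to a single bond. At the transition state the labelled atoms bear 0.19 e less charge, signs aside, than at the reactant end of the path. Of every 100 steps computed alike whose labelled atoms bear over 0.10 e less charge, signs aside, at the transition state, acetonitrile in the conductor-like model lowers the barrier in 31, leaves it about the same in 36 and raises it in 33: this step is one of the 31 with the lower barrier; in SMD acetonitrile lowers this step's barrier.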